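What could the forecaster see? Only the structures, the bonds that change, the level and the medium, and not one number of the calculation. The step as drawn is `C[N:9]=[N+:5]=[N-:6].c1cc([C:8]#[CH:1])ccn1>>C[n:9]1[n:5][n:6][cH:1][c:8]1-c1ccncc1`. The step drawn here, read from left to right, is a 1,3-dipolar cycloaddition of an azide to an alkyne. Partner A is `C[N:9]=[N+:5]=[N-:6]`, which bears N5, N6 and N9, and partner B is `[CH:1]#[C:8]c1ccncc1`, which bears C1 and C8. N9 carries the methyl group, and N5 stands between N9 and N6. C8 carries the pyridine ring, and C1 is the alkyne end that bears the hydrogen. The new bonds N9-C8 and N6-C1 form, and a ring closes through N9, N5, N6, C1 and C8.

What has to be known first is how hard the step is. The forecaster judged both partners unactivated and expected a slow thermal step. The forecaster thought the pyridine ring should lower the orbital energies of the alkyne and give some acceleration. Placing C8 against the methylated N9 should cost this orientation something. From these opposed effects the forecaster concluded on one figure for the barrier.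

What has to be known next is the geometry of the saddle point. The forecaster mistook N6 for the more nucleophilic end of the dipole, which in an azide is the substituted nitrogen, here N9. It expected C1 to be the more accessible and more electrophilic alkyne carbon, because the aryl group should delocalise the negative charge building at C8. The forecaster expected N6-C1 to be the shorter of the two forming bonds, and it guessed a figure for each. And where on the path should the saddle point stand? The forecaster expected an early transition state because the step should be strongly exothermic.

Now the calculation. Energies are given in electronic energy at ωB97X-D/def2-TZVP//B3LYP-D3(BJ)/def2-SVP in the gas phase and a barrier is counted from the separated molecules, unless something else is named. Is there a saddle point at all, and how many stages does the path have? The calculation locates one with a single imaginary frequency of 437i cm-1, and the path runs in one stage.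

How high is the climb? One figure to weigh is a barrier of 12.8 kcal/mol above the separated molecules, in electronic energy at B3LYP-D3(BJ)/def2-SVP in the gas phase. The figure that answers the question is a barrier of 20.5 kcal/mol above the separated molecules, in electronic energy at ωB97X-D/def2-TZVP//B3LYP-D3(BJ)/def2-SVP in the gas phase. The blind forecast of 26.0 kcal/mol for the barrier in electronic energy above the separated molecules at ωB97X-D/def2-TZVP//B3LYP-D3(BJ)/def2-SVP in the gas phase turned out 5.5 kcal/mol too high.

What separates the two ends of the step? Here the calculation yields a reaction energy of -73.5 kcal/mol between the separate, relaxed molecules of the two sides, in electronic energy at ωB97X-D/def2-TZVP//B3LYP-D3(BJ)/def2-SVP in the gas phase.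

What does reaching the saddle point cost each partner? The electronic distortion energy of partner B at B3LYP-D3(BJ)/def2-SVP in the gas phase, 8.4 kcal/mol, is smaller than that of partner A, 18.4 kcal/mol. Against that cost stands an electronic interaction energy of -13.9 kcal/mol between the two distorted partners at the transition state at B3LYP-D3(BJ)/def2-SVP in the gas phase.

How long are the forming bonds at the saddle point? The optimised structure has N9-C8 measuring 2.23 Å at the transition state. The forecast of 2.35 Å for N9-C8 turned out 0.12 Å too long, which counts as a hit. The second forming bond comes out with N6-C1 measuring 2.12 Å. The forecast of 2.15 Å for N6-C1 turned out 0.03 Å too long, which counts as a hit. For scale, the finished ring has N9-C8 measuring 1.37 Å at the product end of the path and N6-C1 measuring 1.36 Å.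

A distance still leaves open how much bond is present. By bond order is meant the Wiberg bond order in the IAO basis, by charge the IAO charge, at B3LYP-D3(BJ)/def2-SVP. The saddle point carries an N9-C8 bond order of 0.25 at the transition state and an N6-C1 bond order of 0.33. The computed structure also has an N5-N6 bond order of 2.10 and a C8-C1 bond order of 2.49. N9-C8 has covered 20% of the way to its product bond order, and N6-C1 has covered 24% of the way to its product bond order. On average the two forming bonds stand at 22% of their change in bond order.

That leaves the position of the saddle point on the path. The blind forecast that the transition state would be early holds: the transition state is early.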